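`CC/[CH:6]=[O+:7]/[BH3-:8]`

H8-C6 has to be made and B8-H8 has to be broken in `CC/[CH:6]=[O+:7]/[BH3-:8]>>CC[CH2:6][O:7][BH2:8]`. The step drawn here, read from left to right, is a hydride shift from boron to carbon in the Lewis adduct of a borane and a carbonyl compound. The reactant is propanal with its oxygen, O7, bound to the boron of a borane, B8. C6 is the carbonyl carbon: it carries an ethyl group and one hydrogen, and it is double-bonded to O7. O7 bears the formal positive charge, and B8, which holds H8 and two further hydrogens, bears the formal negative one. The product is a neutral propoxyborane. H8 passes from B8 to C6, and C6 ends as a methylene carbon carrying the former H8, its original hydrogen, the ethyl group and O7. C6-O7 drops to a single bond. B8 is left with two hydrogens and O7, and neither O7 nor B8 has a formal charge. One level serves throughout, B3LYP-D3(BJ)/def2-SVP, and the energies are electronic; no structure was relaxed in a solvent model: each such model acts on the gas-phase geometries as they are; as its zero a barrier has the reactant at its lowest located minimum. This step has a barrier of 20.0 kcal/mol in a conductor-like polarizable continuum model of acetonitrile and one of 20.3 kcal/mol in the SMD (solvation model based on density) continuum model of acetonitrile: the change of model shifts the barrier by +0.3 kcal/mol. In the class as counted, 257 steps, a median shift of +0.6 kcal/mol is found, and a span of +0.3 kcal/mol to +0.8 kcal/mol for eight of ten; this step, itself counted, lies at the lower edge of that span. When a further step of the class is taken up, the barrier in the conductor-like model of acetonitrile plus 0.6 kcal/mol serves as the estimate of the one in the SMD model of acetonitrile, the margin being 0.3 kcal/mol, the span's greatest distance from the median; no error of a continuum model is in that margin, only the spread of the shift. With this step's own numbers the rule reads 20.0 kcal/mol plus 0.6 kcal/mol, or 20.6 kcal/mol, beside 20.3 kcal/mol computed in the SMD model of acetonitrile; the gap, 0.3 kcal/mol, lies inside the margin; with nothing added the gap would be the same, 0.3 kcal/mol.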